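I start with what is drawn. The reactant is `C/[C:2](C(=O)O)=[N:5]/[N:9](C)[CH:1]=[O:6]`. C2 carries a methyl group and a carboxylic acid group, and it is doubly bonded to N5. N5 is singly bonded to N9. N9 carries a methyl group and the formyl carbon C1. C1 bears one hydrogen and is doubly bonded to O6.

Now the product, `C[C@:2]1(C(=O)O)[O:6][CH-:1][N+:9](C)=[N:5]1`. O6 is joined to C2 there, so a ring has closed. I count its members: C2, O6, C1, N9, N5. Five atoms. C2 now has four single bonds and is a stereocentre. C1 is drawn with a negative formal charge, N9 with a positive one.

Which bonds change? C2-O6 forms. That is the one new bond. As drawn, C1-O6 drops to a single bond, C2-N5 drops to a single bond, and N5-N9 rises to a double bond. No atom leaves and no hydrogen moves. The reacting atoms are the ring atoms themselves, and the transition state holds them in a ring of five.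

My questions are these. How long is C2-O6 at points along the path, and what bond order does it have there? Where on the path does the transition state lie? How high is the top?

I fix the conventions before any number. For the bonding, charges are IAO charges and bond orders are Wiberg bond orders in the IAO basis. For the energies, the level is B3LYP-D3(BJ)/def2-SVP in the gas phase and the energies are given in electronic energy, unless something else is named; a barrier is counted from the minimum at the reactant end of the path.

I walk from the reactant end. There is one new bond, so my eye stays on the gap between O6 and C2. I stop near the middle of the stretch, where the calculation gives this state of the ring: at 51% of the stretch of the path in which the bonds change the electronic energy at B3LYP-D3(BJ)/def2-SVP in the gas phase is 26.1 kcal/mol above the minimum at the reactant end of the path, with C2-O6 at 2.02 Å (bond order 0.26).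

Where is the top from here? By the calculation, the transition state comes at 74% of the stretch of the path in which the bonds change. And judged by how far the bond changes have come, the transition state is late. Is there any stop on the way? The calculation says that the path has a single stage.

How high is the top, then? The calculation puts the saddle point at a barrier of 30.2 kcal/mol in electronic energy above the minimum at the reactant end of the path at B3LYP-D3(BJ)/def2-SVP in the gas phase. Single-point energies on the same geometries give a barrier of 26.9 kcal/mol in electronic energy above the minimum at the reactant end of the path at ωB97M-V/def2-TZVP//B3LYP-D3(BJ)/def2-SVP in the gas phase.

I go on past the top, toward the closed ring. What I look at next is again the contact of O6 with C2, and where the energy stands beside it. Close to the product end of the stretch, the calculation finds that at 96% of the stretch of the path in which the bonds change the electronic energy at B3LYP-D3(BJ)/def2-SVP in the gas phase is 27.0 kcal/mol above the minimum at the reactant end of the path, with C2-O6 at 1.57 Å (bond order 0.77).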